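`COC[N:5]=[N+:4]=[N-:3].CS(=O)(=O)[C:1](C)=[CH2:6]>>COC[N:5]1[N:4]=[N:3][C@@:1](C)(S(C)(=O)=O)[CH2:6]1`

`COC[N:5]=[N+:4]=[N-:3].CC(=O)[C:1](C)=[CH2:6]>>COC[N:5]1[N:4]=[N:3][C@:1](C)(C(C)=O)[CH2:6]1`

The two reactions shown share their class: either one, taken from left to right as drawn, is a 1,3-dipolar cycloaddition of an azide to an alkene.

One change separates the two drawings: the group on C1 is methylsulfonyl in the methylsulfonyl member and acetyl in the acetyl member. On the left-hand side of each reaction stand two separate molecules. One is methoxymethyl azide, a chain N5, N4, N3 with the methoxymethyl group on N5, a positive formal charge on N4 and a negative one on N3. The other is the alkene: C6 is its methylene end, double-bonded to C1, and C1 carries a methyl group and the varied group. On the right-hand side stands one molecule, a five-membered ring of N5, N4, N3, C1 and C6, with no formal charges. Two bonds are new there, in both members: N5-C6 closes one end of the ring and N3-C1 closes the other. No bond is gone outright: C6-C1 drops to a single bond, and N5-N4 drops to a single bond. The methylsulfonyl group is attached through its sulfur, the acetyl group through its carbonyl carbon. On both sides that attachment is to C1, so the varied group sits directly on an atom whose bonds change. On the right-hand side, C1 is the ring carbon between N3 and C6.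

Lower means more negative or less positive, and a lower member is named only where the two differ by more than 1.0 kcal/mol; gas phase and electronic energy are common to the four reaction energies; the four numbers rest on the structures optimised at B3LYP-D3(BJ)/def2-SVP; for both members the reaction energy is taken between the separate, relaxed molecules of the two sides, right-hand side less left-hand side.

The methylsulfonyl member's reaction energy at M06-2X/def2-TZVP amounts to -30.6 kcal/mol, the acetyl member's to -27.4 kcal/mol: the methylsulfonyl member is lower in reaction energy by 3.2 kcal/mol.

The reaction energies at ωB97M-V/def2-TZVP are -34.1 kcal/mol (the methylsulfonyl member) and -31.0 kcal/mol (the acetyl member), so that the methylsulfonyl member lies 3.1 kcal/mol lower.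

Run the acetyl member's reaction forwards and the methylsulfonyl member's backwards, on paper: the energy of that exchange is the acetyl member's reaction energy less the methylsulfonyl member's.

The step from M06-2X/def2-TZVP to ωB97M-V/def2-TZVP changes the reaction energy of the methylsulfonyl member by -3.5 kcal/mol and that of the acetyl member by -3.6 kcal/mol; that takes the difference from +3.2 kcal/mol to +3.1 kcal/mol: a change of 0.1 kcal/mol.

From 505 reactions of this class 490 pairs were formed and counted: the median sizes are 3.4 kcal/mol for the shift of a reaction energy and 0.2 kcal/mol for the change of a difference; in eight pairs out of ten the change stays at 0.4 kcal/mol or less; 333 pairs can be ranked at M06-2X/def2-TZVP, and at ωB97M-V/def2-TZVP the ranking is unchanged in 317, reversed in none and lost, as too close, in 16; this pair was itself counted.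

Given a further pair from this class, the difference at ωB97M-V/def2-TZVP can be put equal to the one at M06-2X/def2-TZVP, a rule that is off by 0.4 kcal/mol or less eight times out of ten; in 317 of the 333 ranked pairs the lower member stays the same; single reaction energies are shifted at least twice as much, 3.4 kcal/mol against 0.2 kcal/mol in the median; the 0.4 kcal/mol reflects how the differences scatter, not how accurate either level is.

In this pair the difference changes by 0.1 kcal/mol, within the rule's 0.4 kcal/mol; at M06-2X/def2-TZVP as at ωB97M-V/def2-TZVP, the lower reaction energy belongs to the methylsulfonyl member.

How often such an estimate holds was counted on some computed cases of the class; for further cases it may hold less often.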